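The ring of atoms in which the bonds change can be picked out from the reaction as drawn: `Cl[C:3](=[CH2:2])[CH:5]=[O:7].C1CO[CH:1]=[CH:6]C1>>Cl[C:3]1=[CH:5][O:7][C@@H:1]2OCCC[C@@H:6]2[CH2:2]1`. As drawn, from left to right, this step is a hetero-Diels-Alder reaction of a heterodiene with an alkene. At the saddle point the reacting atoms stand in a ring of six atoms, going round as O7, C5, C3, C2, C6 and C1, and the transition state is the endo one.

One of the two molecules, `[CH2:2]=[C:3](Cl)[CH:5]=[O:7]`, is an unsaturated aldehyde with three carbons in a row. C2 is its methylene end, joined by a double bond to C3. C3 carries the chlorine atom and is joined by a single bond to C5. C5 is the aldehyde carbon: it carries one hydrogen and is double-bonded to the oxygen O7. So the four atoms C2, C3, C5 and O7 make up the heterodiene, with a carbon at one end and an oxygen at the other.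

The other molecule, `[CH:6]1=[CH:1]OCCC1`, is dihydropyran, a six-membered ring with one oxygen in it and one double bond, the one between C1 and C6. C1 is bonded directly to the ring oxygen and carries one hydrogen. C6 also carries one hydrogen and is bonded to a ring methylene group. Three methylene groups in a row lead from C6 round to the ring oxygen.

Now the bonds. C2-C6 forms, a new carbon-carbon bond from the methylene end of the aldehyde to the ring carbon that sits next to a methylene group. O7-C1 forms, a new carbon-oxygen bond from the aldehyde oxygen to the ring carbon that holds the ring oxygen. Nothing breaks outright. C3-C5 rises to a double bond, while C2-C3, C5-O7 and C6-C1 each drop to a single bond.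

The product, `Cl[C:3]1=[CH:5][O:7][C@@H:1]2OCCC[C@@H:6]2[CH2:2]1`, has two six-membered rings sharing the C1-C6 bond. The new ring holds O7, C5, C3, C2, C6 and C1. C1 carries two oxygens, O7 and the ring oxygen of the dihydropyran, along with its hydrogen. C2 is a methylene group between C3 and C6. The chlorine stays on C3, which is double-bonded to C5, and C5 keeps its hydrogen and is bonded to O7. C1 and C6 are drawn as defined stereocentres.

How far have C2-C6 and O7-C1 come at the saddle point?

A bond's progress is the share made of its change in Wiberg bond order from end to end of the path; the energies, electronic, in the gas phase, at B3LYP-D3(BJ)/def2-SVP, count from the complex of the two partners. The step has a barrier of 21.5 kcal/mol and a reaction energy of -21.1 kcal/mol. The saddle point has C2-C6 at 1.92 Å (bond order 0.55) and O7-C1 at 2.51 Å (bond order 0.15). 36%: so far, on the mean, the two forming bonds have come at the saddle point; over 165 steps of the class, computed alike, the median is 35%, and the middle eight tenths run from 28% to 42%: this step lies inside that span. Cut in two at their median reaction energy, -29.0 kcal/mol, these steps part so: the more downhill half has its saddle points at a median of 30%, the other half at 39%: in this class the bonds have come less far at the saddle points of the more downhill steps; this step is of the less downhill half. Over 87 classes computed alike the classes' saddle points lie at a median of 27% in the most downhill third of the classes, by their median reaction energies (-107.9 kcal/mol to -31.5 kcal/mol), of 39% in the middle third and of 51% in the third at the uphill end (-9.5 kcal/mol to +39.7 kcal/mol); this step's class, at -29.0 kcal/mol, stands in the middle third; for related steps textbooks know this direction, the more downhill the earlier the saddle point, as the Hammond postulate. Over the steps of this step's class the bond in C2-C6's place is the further along at the saddle point in 63 of every 100, the one in O7-C1's place in 0; in 37 the two are level or no call can be made; in this step C2-C6 is the further along. On a next step of this step's class allow for 7 points to either side of the class's median: eight of ten or more of its steps lie within that; less far the more downhill that next step is.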